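Problem. A hydroxy ketone falls apart into three molecules in one step: `C[CH2:6][C:4](=O)[CH:2](C)[CH2:7][OH:3]>>C[CH:2]=[C:4]=O.[O:3]=[CH2:7].C[CH3:6]`. How high is the barrier, and which of the bonds C6-H3 and C2-C7 is further along at the transition state? Barriers are counted from the reactant as the data set optimised it on its own; unless something else is named they are given in electronic energy, in the gas phase, at B3LYP-D3/TZVP. The energies are the RGD1 data set's own, at B3LYP-D3/TZVP; the set assigned the saddle point to this reaction with a trained classifier and reports no path followed from it at a DFT level; bond orders and charges are ours, at B3LYP-D3(BJ)/def2-SVP on the data set's geometries.

Solution. What has to be known before anything else is which bonds differ between the two sides. In the reactant `C[CH2:6][C:4](=O)[CH:2](C)[CH2:7][OH:3]`, the carbonyl carbon C4 holds the ethyl carbon C6 on one side and C2 on the other. C2 holds the methylene carbon C7, which bears the hydroxyl group made of O3 and H3. The products are the ketene `C[CH:2]=[C:4]=O`, formaldehyde `[CH2:7]=[O:3]` and ethane `C[CH3:6]`. So C6-C4 breaks, C2-C7 breaks and O3-H3 breaks, while C6-H3 forms. C7-O3 rises to a double bond, and C2-C4 rises to a double bond.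

What kind of transition state can do all this at once? Counting round the atoms C6, C4, C2, C7, O3 and H3 gives a ring of six reacting atoms, with H3 held between O3 and C6.

Where do the atoms of that ring stand at the saddle point? The geometry has C6-H3 at 1.25 Å and O3-H3 at 1.41 Å and C2-C7 at 1.66 Å and C6-C4 at 2.41 Å at the transition state.

Distances alone do not say how much of each bond is left, and a definition is needed for that: by bond order is meant the Wiberg bond order in the IAO basis, by charge the IAO charge, at B3LYP-D3(BJ)/def2-SVP on the data set's geometries. How far has the new bond to hydrogen come? The calculation gives that C6-H3 has made 62% of its change in bond order at the transition state. And the two breaking carbon-carbon bonds? Here C6-C4 has made 77% of its change in bond order, whereas C2-C7 has made 18% of its change in bond order. The comparison asked for is then plain: C6-H3 is further along than C2-C7 at the transition state. How evenly is the change spread over the ring? The calculation gives a synchronicity of 0.77 at the transition state.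

How high is the saddle point? The calculation gives a barrier of 87.0 kcal/mol in electronic energy at B3LYP-D3/TZVP in the gas phase (above the reactant as the data set optimised it on its own). What do the three products cost? The calculation gives a reaction energy of 43.4 kcal/mol in electronic energy at B3LYP-D3/TZVP in the gas phase (between the molecules of the two sides, each as the data set optimised it on its own). What remains for the way back? The calculation gives a 43.7 kcal/mol reverse barrier in electronic energy at B3LYP-D3/TZVP in the gas phase (above the separate products, each as the data set optimised it on its own).

Answer: a barrier of 87.0 kcal/mol in electronic energy at B3LYP-D3/TZVP in the gas phase (above the reactant as the data set optimised it on its own); C6-H3 further along than C2-C7 at the transition state.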